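The forecaster's first thought on seeing the structures was a question: what would go into what? The reaction as drawn is `N[CH:6]=[O:7].C[C:8](=O)[C:5](N)=O>>C[C:8](=O)[O:7][CH:6](N)[C:5](N)=O`. Partner A is `C[C:8](=O)[C:5](N)=O`, which bears C5 and C8, and partner B is `N[CH:6]=[O:7]`, which bears C6 and O7.

What do the drawings themselves say? In partner A the acetyl carbon C8 is joined directly to C5, the carbon of the amide group. In partner B the carbon C6 carries an amino group and a hydrogen, and it is doubly bonded to O7. In the product C6 carries that amino group, its hydrogen, the amide group through C5, and O7. The oxygen O7 in turn carries the acetyl group through C8, and this makes an ester. Reading across the arrow, C6-C5 forms, C8-O7 forms, C8-C5 breaks, and C6-O7 drops to a single bond. Two bonds form and one breaks. The reacting atoms C5, C6, O7 and C8 make a ring of four atoms at the transition state.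

How costly should this be? The forecaster reasoned that the ring would swap a single bond across a double bond with no usual pairing of nucleophile and electrophile. It thought such a swap should be costly because the orbitals would overlap poorly in a square arrangement. It expected the amino group on C6 to push electron density toward C6 and, probably mistakenly, to help that carbon approach C5; such donation makes O7 the nucleophilic site and only weakens C6 as an electrophile. The forecaster judged that the amide carbonyl would make C5 a reasonable acceptor. It also thought that the acetyl group would be a decent migrating unit. The forecaster concluded that these features would lower the cost somewhat and that the step would stay costly.

What should the transition state look like? The forecaster assumed that all three bond changes would have to move together. It expected a mild release of energy overall. The forecaster concluded from these two points that the transition state would be central. It guessed that C6-C5 and C8-C5 would reach about equal lengths there.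

Does the path pause at an intermediate? The path runs in one stage.

How high is the climb, then? The level is ωB97M-V/def2-TZVP//B3LYP-D3(BJ)/def2-SVP in the gas phase and the energies are given in electronic energy, unless something else is named; a barrier is counted from the separated molecules. The barrier in electronic energy above the separated molecules in the gas phase, always with the saddle point and the minima on both sides as optimised at B3LYP-D3(BJ)/def2-SVP, comes to 51.7 kcal/mol at B3LYP-D3(BJ)/def2-SVP, 53.8 kcal/mol at M06-2X/def2-TZVP and 55.2 kcal/mol at ωB97M-V/def2-TZVP. The blind forecast of 52.0 kcal/mol for the barrier in electronic energy above the separated molecules at ωB97M-V/def2-TZVP//B3LYP-D3(BJ)/def2-SVP in the gas phase lies 3.2 kcal/mol under the calculated value.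

Now the geometry of the ring, where three distances describe the saddle point. The path ends with a C6-C5 distance of 1.55 Å at the product end of the path, and the saddle point has a C6-C5 distance of 2.19 Å at the transition state. The forecast of 2.05 Å for C6-C5 is 0.14 Å shorter than the calculated value and counts as a hit.

The bond that breaks starts out with a C8-C5 distance of 1.55 Å at the reactant end of the path, and the saddle point has a C8-C5 distance of 2.07 Å at the transition state. The forecast of 2.05 Å for C8-C5 is 0.02 Å shorter than the calculated value and counts as a hit.

The third contact joins the acetyl carbon to the oxygen. Its final value is a C8-O7 distance of 1.33 Å at the product end of the path, and the optimised saddle point has a C8-O7 distance of 1.57 Å at the transition state.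

Where does the charge go on the way up? The bond orders are of Wiberg's kind, in the IAO basis and the charges are IAO charges, at B3LYP-D3(BJ)/def2-SVP. Partner A has taken up 0.17 e of charge at the transition state, and partner B has given up 0.17 e of charge at the transition state. Within partner A, C5 starts with 0.40 e on C5 at the reactant end of the path and then has 0.25 e on C5 at the transition state. Within partner B, O7 starts with -0.50 e on O7 at the reactant end of the path and then has -0.41 e on O7 at the transition state.

What do the bonds themselves hold at the saddle point? The bond order of C8-O7 at the transition state, 0.64, is larger than that of C6-C5, 0.26. Across the ring, the calculation also has a C8-C5 bond order of 0.35 at the transition state and a C6-O7 bond order of 1.16.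

How far has the whole change come at that point? C6-C5 stands at 28% of its change in bond order, C8-O7 stands at 55% of its change in bond order, and C8-C5 stands at 61% of its change in bond order. On average the three forming and breaking bonds stand at 48% of their change in bond order, and the structure has a synchronicity of 0.80 at the transition state. The blind forecast that the transition state would be central holds: this is a central transition state.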